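Start with the partners. In `COC(=O)[C:4]#[N+:9][N-:6]C`, C4 carries a methyl ester group and N6 carries a methyl group, with N9 between them. In `CCOC(=O)[C:3]#[CH:1]`, C3 carries an ethyl ester group and C1 carries one hydrogen, and these two carbons are the ends of the triple bond. The whole step as drawn: `COC(=O)[C:4]#[N+:9][N-:6]C.CCOC(=O)[C:3]#[CH:1]>>CCOC(=O)[c:3]1[c:4](C(=O)OC)[n:9][n:6](C)[cH:1]1`. The step drawn here, read from left to right, is a 1,3-dipolar cycloaddition of a nitrile imine to an alkyne. C4-C3 and N6-C1 are the two new bonds. The product ring has five atoms, C3, C4, N9, N6 and C1, and the two ester groups stand on neighbouring ring carbons.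

Now, what to make of that with no computer at hand. The forecaster reasoned that ester groups on both partners would lower both frontier orbitals and that the pairing would be somewhat less favourable. The forecaster thought that joining the two ester-bearing carbons would be electronically the less natural approach, and it expected this to raise the barrier. The forecaster reasoned that two pi bonds would become two sigma bonds and that a pyrazole ring would be gained. It mistakenly expected a bent dipole to be relieved as well, though the C4-N9-N6 unit starts nearly linear and bends to form the ring, and it judged the step strongly downhill.

Time for energies. Unless something else is named, an energy here is an electronic energy at ωB97M-V/def2-TZVP on geometries from B3LYP-D3(BJ)/def2-SVP in the gas phase and a barrier is counted from the separated molecules. The calculation finds a barrier of 4.7 kcal/mol at ωB97M-V/def2-TZVP//B3LYP-D3(BJ)/def2-SVP in the gas phase, in electronic energy, above the separated molecules. The blind forecast of 13.0 kcal/mol for the barrier in electronic energy above the separated molecules at ωB97M-V/def2-TZVP//B3LYP-D3(BJ)/def2-SVP in the gas phase proved 8.3 kcal/mol too high.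

Next, the kind of energy, one term at a time. Zero-point energy comes in with a barrier of 5.3 kcal/mol at ωB97M-V/def2-TZVP//B3LYP-D3(BJ)/def2-SVP in the gas phase, in electronic energy with zero-point energy, above the separated molecules. Enthalpy brings a barrier of 5.0 kcal/mol at ωB97M-V/def2-TZVP//B3LYP-D3(BJ)/def2-SVP in the gas phase, in enthalpy, above the separated molecules. The free energy of activation is the free-energy difference between the saddle point and the starting state, the quantity that fixes the rate constant at a given temperature and standard state. The harmonic treatment yields a barrier of 18.3 kcal/mol at ωB97M-V/def2-TZVP//B3LYP-D3(BJ)/def2-SVP in the gas phase, in free energy (harmonic, 1 atm), above the separated molecules. Treating the low modes after Grimme yields a barrier of 19.1 kcal/mol at ωB97M-V/def2-TZVP//B3LYP-D3(BJ)/def2-SVP in the gas phase, in free energy (low modes after Grimme, 1 atm), above the separated molecules. A change of standard state gives a barrier of 16.4 kcal/mol at ωB97M-V/def2-TZVP//B3LYP-D3(BJ)/def2-SVP in the gas phase, in free energy (harmonic, 1 M), above the separated molecules. Its low-mode counterpart is a barrier of 17.2 kcal/mol at ωB97M-V/def2-TZVP//B3LYP-D3(BJ)/def2-SVP in the gas phase, in free energy (low modes after Grimme, 1 M), above the separated molecules.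

Then the starting point of the count. The other zero is the complex of the two partners, the minimum at the reactant end of the path. From there the bare number is a barrier of 10.6 kcal/mol at ωB97M-V/def2-TZVP//B3LYP-D3(BJ)/def2-SVP in the gas phase, in electronic energy, above the complex of the two partners. The enthalpy counterpart is a barrier of 9.7 kcal/mol at ωB97M-V/def2-TZVP//B3LYP-D3(BJ)/def2-SVP in the gas phase, in enthalpy, above the complex of the two partners. The harmonic free-energy counterpart is a barrier of 13.1 kcal/mol at ωB97M-V/def2-TZVP//B3LYP-D3(BJ)/def2-SVP in the gas phase, in free energy (harmonic, 1 atm), above the complex of the two partners. Low modes after Grimme give a barrier of 12.0 kcal/mol at ωB97M-V/def2-TZVP//B3LYP-D3(BJ)/def2-SVP in the gas phase, in free energy (low modes after Grimme, 1 atm), above the complex of the two partners.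

Last, where the step leads. The path has a -113.5 kcal/mol reaction energy at ωB97M-V/def2-TZVP//B3LYP-D3(BJ)/def2-SVP in the gas phase, in electronic energy, between the minima at the two ends of the path. The geometry method gives a -108.9 kcal/mol reaction energy at B3LYP-D3(BJ)/def2-SVP in the gas phase, in electronic energy, between the minima at the two ends of the path. The balance comes to a -119.9 kcal/mol reaction energy at ωB97M-V/def2-TZVP//B3LYP-D3(BJ)/def2-SVP in the gas phase, in electronic energy, between the separate, relaxed molecules of the two sides. The blind forecast of -78.0 kcal/mol for the reaction energy in electronic energy between the separate, relaxed molecules of the two sides at ωB97M-V/def2-TZVP//B3LYP-D3(BJ)/def2-SVP in the gas phase proved 41.9 kcal/mol too high.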